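A: One group separates the two structures. The propyl member `CCC[C:3]1=[C:6](C(F)(F)F)[N:8](C)[C:2](=[O:9])[C:7]1=O` carries a propyl group on C3, and the acetyl(methyl)amino member `CC(=O)N(C)C1=C(C(F)(F)F)N(C)C(=O)C1=O` carries an acetyl(methyl)amino group on that same atom. Everything else in the two rings is identical.

B: And the reaction that both undergo?

A: Drawn for the propyl member, the step is `CCC[C:3]1=[C:6](C(F)(F)F)[N:8](C)[C:2](=[O:9])[C:7]1=O>>CCC[C:3](/[C:6](C(F)(F)F)=[N:8]/C)=[C:7]=O.[C-:2]#[O+:9]`. N8-C2 breaks and C2-C7 breaks, so C2 leaves the ring with O9 as carbon monoxide. An open chain stays behind: C7-C3 rises to a double bond, N8-C6 rises to a double bond, and C3-C6 drops to a single bond, while in the carbon monoxide C2-O9 rises to a triple bond.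

B: Where does the varied group sit relative to those changes?

A: On C3, which has no bond that breaks. C7 loses C2-C7, and C3 stands right next to C7. N8, on the other breaking bond, is joined to C6, and C6 is joined to C3.

B: Two questions, then. Does the group on C3 move the barrier at all? And does it reach both breaking bonds alike at the saddle point?

A: The level is ωB97M-V/def2-TZVP//B3LYP-D3(BJ)/def2-SVP in the gas phase, the energies are given in electronic energy and a barrier is counted from the reactant at its lowest located minimum, unless something else is named. Taking the two members in turn, going from the acetyl(methyl)amino member to the propyl member raises the barrier in electronic energy above the reactant at its lowest located minimum at ωB97M-V/def2-TZVP//B3LYP-D3(BJ)/def2-SVP in the gas phase by 1.7 kcal/mol, from 47.1 kcal/mol to 48.8 kcal/mol.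

B: Now the transition states. C7 is the neighbour of C3. What does the calculation find for C2-C7?

A: At the saddle point, C2-C7 at the transition state of the propyl member, 2.29 Å, is longer than that bond at the transition state of the acetyl(methyl)amino member, 2.25 Å.

B: And the other breaking bond, N8-C2?

A: There, N8-C2 at the transition state of the acetyl(methyl)amino member, 2.18 Å, is longer than that bond at the transition state of the propyl member, 2.13 Å.

B: What of the charges on the atoms of these two bonds?

A: Charges are IAO charges and bond orders are Wiberg bond orders in the IAO basis, at B3LYP-D3(BJ)/def2-SVP. With those definitions, the two members are about the same in the charge on N8, the charge on C2 and the charge on C7, all at the transition state.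

B: Where does each transition state stand on the path, and where does the step end?

A: The transition state is late in both members. At the end of the step, the reaction energy in electronic energy between the separate, relaxed molecules of the two sides at ωB97M-V/def2-TZVP//B3LYP-D3(BJ)/def2-SVP in the gas phase for the acetyl(methyl)amino member, 30.1 kcal/mol, and that for the propyl member, 30.3 kcal/mol, are about the same.

B: And the barriers at the level that supplied the geometries?

A: There, the barrier in electronic energy above the reactant at its lowest located minimum at B3LYP-D3(BJ)/def2-SVP in the gas phase for the acetyl(methyl)amino member, 49.8 kcal/mol, is lower than that for the propyl member, 51.5 kcal/mol.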